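The bonds to make and break are read off `C[C:5](=O)[O:6]/[C:9](C)=[CH:1]\[C:7](c1ccccn1)=[O:8]>>C[C:5](=O)[O:8]/[C:7](c1ccccn1)=[CH:1]\[C:9](C)=[O:6]`: O8-C5 forms and O6-C5 breaks. The step drawn here, read from left to right, is a 1,5-shift of an acyl group between the two oxygens of an enol ester of a 1,3-dicarbonyl compound.

The reactant is `C[C:5](=O)[O:6]/[C:9](C)=[CH:1]\[C:7](=[O:8])c1ccccn1`. Its acetyl group stands on O6 as an ester: C5 carries a methyl group and a carbonyl oxygen with no label, and its third bond goes to O6. O6 is also the enol oxygen on C9. C9 carries a methyl group and is double-bonded to C1, which bears one hydrogen. As drawn, O6 and C7 stand on the same side of that double bond. C7 is a ketone carbon: it is joined to C1, double-bonded to O8, and carries a pyridine ring through the ring carbon next to the nitrogen. The chain O6, C9, C1, C7, O8 links the two oxygens, with C5 bonded to one end of it.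

Four bonds of that chain change their order in the same step. C7-C1 rises to a double bond and C1-C9 drops to a single bond. C9-O6 rises to a double bond and O8-C7 drops to a single bond. No bond of the pyridine ring is on the list of changes, and neither is a bond from C5 to its methyl group or its carbonyl oxygen.

The product is `C[C:9](=[O:6])/[CH:1]=[C:7](\[O:8][C:5](C)=O)c1ccccn1`. The new enol ester stands on O8, and C7 now bears O8, the pyridine ring and the new double bond to C1, with O8 and C9 drawn on the same side of it. C9 is now a ketone carbon with O6 as its carbonyl oxygen.

In this class one molecule passes through the saddle point; level, geometries and harmonic frequencies: B3LYP-D3(BJ)/def2-SVP, gas phase; both barriers count from the reactant at its lowest located minimum. Added here is the change in zero-point energy, the energy that a molecule's vibrations keep even at absolute zero. A correction of -0.7 kcal/mol leads from 13.0 kcal/mol in electronic energy to 12.3 kcal/mol with zero-point energy. Over 213 counted reactions of the class: a median of -0.5 kcal/mol, -0.9 kcal/mol to -0.3 kcal/mol for four in five. A margin of 0.4 kcal/mol around the electronic barrier less 0.5 kcal/mol took in at least four in five of these reactions: keep it for a further reaction. 13.0 kcal/mol less 0.5 kcal/mol leaves 12.5 kcal/mol; computed: 12.3 kcal/mol; the gap, 0.2 kcal/mol, lies inside the margin.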